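Read as drawn, the diene `[CH2:4]=[CH:7]/[CH:5]=[CH:9]/F` carries a fluorine on its terminal carbon C9, while its other end, C4, is an unsubstituted methylene. The dienophile `O=C/[CH:3]=[CH:8]/Cl` has the aldehyde group on C3 and a chlorine on C8. The whole change is `F/[CH:9]=[CH:5]/[CH:7]=[CH2:4].O=C/[CH:3]=[CH:8]/Cl>>O=C[C@H:3]1[CH2:4][CH:7]=[CH:5][C@@H:9](F)[C@@H:8]1Cl`. Two bonds form, C4-C3 and C9-C8, and they close the cyclohexene `O=C[C@H:3]1[CH2:4][CH:7]=[CH:5][C@@H:9](F)[C@@H:8]1Cl`, in which the carbon with fluorine stands next to the carbon with chlorine. C7-C5 rises to a double bond, while C4-C7, C5-C9 and C3-C8 drop to single bonds. The reacting atoms form a ring of six atoms at the saddle point, which is endo, with the aldehyde carbonyl group s-cis to the C3-C8 double bond.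

From these structures the forecaster reasoned that the aldehyde would drive the cycloaddition, and it thought that the chlorine on the same double bond would blunt this effect. The forecaster judged that the fluorine on C9 would do little to help the diene. It reasoned that two halogens on neighbouring bonding carbons should add repulsion on the way to the ring, so the climb was expected to exceed that of an unsubstituted case. For the reaction energy, the forecaster argued that trading two pi bonds for two sigma bonds should release energy, but it thought that the adjacent halogen-bearing centres of the product would take back part of that release.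

A convention is needed at this point: energies are given in electronic energy at ωB97M-V/def2-TZVP//B3LYP-D3(BJ)/def2-SVP in the gas phase, unless something else is named, and a barrier is counted from the separated molecules. For this saddle point the calculation finds an 18.0 kcal/mol barrier in electronic energy above the separated molecules at ωB97M-V/def2-TZVP//B3LYP-D3(BJ)/def2-SVP in the gas phase. On the height of the climb, the blind forecast of 22.0 kcal/mol for the barrier in electronic energy above the separated molecules at ωB97M-V/def2-TZVP//B3LYP-D3(BJ)/def2-SVP in the gas phase lies 4.0 kcal/mol over the calculated value. Across the whole step the computed structures give a reaction energy in electronic energy between the separate, relaxed molecules of the two sides at ωB97M-V/def2-TZVP//B3LYP-D3(BJ)/def2-SVP in the gas phase that comes to -46.8 kcal/mol. The blind forecast of -28.0 kcal/mol for the reaction energy in electronic energy between the separate, relaxed molecules of the two sides at ωB97M-V/def2-TZVP//B3LYP-D3(BJ)/def2-SVP in the gas phase lies 18.8 kcal/mol over the calculated value.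

The same saddle point can be quoted in other kinds of energy. Zero-point energy is the vibrational energy that a molecule keeps even in its lowest vibrational state. With it included, one obtains a 19.9 kcal/mol barrier in electronic energy with zero-point energy above the separated molecules at ωB97M-V/def2-TZVP//B3LYP-D3(BJ)/def2-SVP in the gas phase. The next kind is the enthalpy, with an 18.8 kcal/mol barrier in enthalpy above the separated molecules at ωB97M-V/def2-TZVP//B3LYP-D3(BJ)/def2-SVP in the gas phase. The harmonic free energy comes next: going from electronic energy to free energy (harmonic, 1 atm) at B3LYP-D3(BJ)/def2-SVP in the gas phase raises the barrier, counted from the separated molecules, by 15.3 kcal/mol. This corresponds to a 33.3 kcal/mol barrier in free energy (harmonic, 1 atm) above the separated molecules at ωB97M-V/def2-TZVP//B3LYP-D3(BJ)/def2-SVP in the gas phase. Treating the low modes differently yields a 33.7 kcal/mol barrier in free energy (low modes after Grimme, 1 atm) above the separated molecules at ωB97M-V/def2-TZVP//B3LYP-D3(BJ)/def2-SVP in the gas phase. Changing the standard state as well leaves a 31.8 kcal/mol barrier in free energy (low modes after Grimme, 1 M) above the separated molecules at ωB97M-V/def2-TZVP//B3LYP-D3(BJ)/def2-SVP in the gas phase.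

There remains the level of theory, applied to unchanged geometries: with the saddle point and the minima on both sides kept as optimised at B3LYP-D3(BJ)/def2-SVP, the barrier in electronic energy above the separated molecules in the gas phase comes to 11.4 kcal/mol at B3LYP-D3(BJ)/def2-SVP, 16.2 kcal/mol at B3LYP-D3(BJ)/def2-TZVP, 17.2 kcal/mol at M06-2X/def2-TZVP, 20.5 kcal/mol at ωB97X-D/def2-TZVP and 18.0 kcal/mol at ωB97M-V/def2-TZVP. Against the geometry's own level, in electronic energy in the gas phase, the change from B3LYP-D3(BJ)/def2-SVP to B3LYP-D3(BJ)/def2-TZVP//B3LYP-D3(BJ)/def2-SVP raises the barrier, counted from the separated molecules, by 4.8 kcal/mol. With another functional, in electronic energy in the gas phase, the change from B3LYP-D3(BJ)/def2-SVP to M06-2X/def2-TZVP//B3LYP-D3(BJ)/def2-SVP raises the barrier, counted from the separated molecules, by 5.8 kcal/mol. Finally, in electronic energy in the gas phase, the change from B3LYP-D3(BJ)/def2-SVP to ωB97X-D/def2-TZVP//B3LYP-D3(BJ)/def2-SVP raises the barrier, counted from the separated molecules, by 9.1 kcal/mol.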